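`C#C[C:9](=[C:8]=O)[CH3:2]`

A: One group differs between the two reactants, and it is the group on C9. In `C#C[C:9]([CH3:2])=[C:8]=O` C9 carries an ethynyl group; in `[CH3:2][CH:9]=[C:8]=O` it carries a hydrogen. Everything around it is the same: C9 holds the methyl carbon C2 on one side and the ketene carbon C8 on the other.

B: Write the step out with its labels.

A: For the ethynyl member it is `C#C[C:9](=[C:8]=O)[CH3:2]>>C#C[C:9]([CH:8]=O)=[CH2:2]`, and for the hydrogen member `O=[C:8]=[CH:9][CH3:2]>>O=[CH:8][CH:9]=[CH2:2]`. H2 is bonded to C2 in the reactant and to C8 in the product. C8-H2 forms and C2-H2 breaks. C9-C2 rises to a double bond, and C9-C8 drops to a single bond.

B: Then C9 itself holds no bond to H2 in any picture. Where does the varied group sit relative to the hydrogen shift?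

A: On the atom between the two carbons that exchange H2. The reacting atoms H2, C2, C9 and C8 form a ring of four at the saddle point, and C9 is the ring corner opposite H2.

B: Two questions, then. What does the ethynyl group do to the barrier? And what does it do to the two bonds of H2 at the saddle point?

A: The conventions come before any energy: barriers are counted from the reactant as the data set optimised it on its own; unless something else is named they are given in electronic energy, in the gas phase, at B3LYP-D3/TZVP. The energies are the RGD1 data set's own, at B3LYP-D3/TZVP; the set assigned each saddle point to its reaction with a trained classifier and reports no path followed from any of them at a DFT level; bond orders and charges are ours, at B3LYP-D3(BJ)/def2-SVP on the data set's geometries. The calculation gives the effect of the group directly: from the hydrogen member to the ethynyl member the barrier in electronic energy at B3LYP-D3/TZVP in the gas phase (above the reactant as the data set optimised it on its own) goes down by 4.8 kcal/mol, from 74.1 kcal/mol to 69.3 kcal/mol.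

B: Now the saddle points. C8 is the carbon that receives H2. How long is the new bond beside the old one?

A: For the ethynyl member the calculation finds that C8-H2 at the transition state of the ethynyl member, 1.38 Å, is shorter than C2-H2, 1.55 Å. For the hydrogen member it finds that C8-H2 at the transition state of the hydrogen member, 1.40 Å, is shorter than C2-H2, 1.56 Å.

B: Lengths of two different kinds of change are awkward to set against each other. How far has each bond changed?

A: A word on the measure: by bond order is meant the Wiberg bond order in the IAO basis, at B3LYP-D3(BJ)/def2-SVP on the data set's geometries. On that measure, C2-H2 and C8-H2 are about equally far along at the transition state of the ethynyl member. As to where the saddle point stands, the transition state is central in both members.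

B: And the two members side by side, in these quantities?

A: The calculation finds that the two members are about the same in the C8-H2 distance, the C2-H2 distance, the mean share of their change in bond order that the two forming and breaking bonds have made and the synchronicity, all at the transition state.

B: What remains is the product side. Does the ethynyl group alter the energy of the step as a whole?

A: By the calculation, the reaction energy in electronic energy at B3LYP-D3/TZVP in the gas phase (between the molecules of the two sides, each as the data set optimised it on its own) for the hydrogen member, 0.4 kcal/mol, and that for the ethynyl member, 1.2 kcal/mol, are about the same.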